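Exam question: how high is the barrier of the step below at each of four levels of theory, all taken on the structures optimised at a single level, and what reaction energy goes with each?

In `[cH:9]1[cH:1][cH:2][n:11][n:6][cH:4]1` the ring carbons C2 and C4 each carry one hydrogen. Each of them sits next to a ring nitrogen, C2 beside N11 and C4 beside N6, and these two nitrogens are bonded to each other. On the other side of the ring, C1 is joined to C2, C9 is joined to C4, and C1 and C9 are bonded to each other. In `[CH2:5]=[C:10](C)C` the carbon C10 carries two methyl groups, and C5 is a methylene end. The step as drawn is `[cH:9]1[cH:1][cH:2][n:11][n:6][cH:4]1.C[C:10](C)=[CH2:5]>>C[C:10]1(C)[C@@H:4]2[CH:9]=[CH:1][C@@H:2]([N:11]=[N:6]2)[CH2:5]1`.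

The step drawn here, read from left to right, is a Diels-Alder reaction of an azine with an alkene or allene.

Two bonds form, C2-C5 and C4-C10, so the methylene end goes to the carbon beside N11, and the carbon with the two methyl groups goes to the carbon beside N6. C5-C10 drops to a single bond. C2-N11, N6-C4, C1-C2 and C9-C4 each drop to a single bond, while N11-N6 and C9-C1 each rise to a double bond.

The saddle point and the minima on both sides were optimised at B3LYP-D3(BJ)/def2-SVP, and every other level is a single point on those geometries. What barrier belongs to the geometry's own level, and what do the other levels give for this saddle point?

The level is B3LYP-D3(BJ)/def2-SVP in the gas phase, the energies are given in electronic energy and a barrier is counted from the separated molecules, unless something else is named. For the geometry's own level, the calculation finds a barrier of 24.4 kcal/mol at B3LYP-D3(BJ)/def2-SVP in the gas phase, in electronic energy, above the separated molecules. The single point stripped of the dispersion term yields a barrier of 34.7 kcal/mol at B3LYP/def2-SVP//B3LYP-D3(BJ)/def2-SVP in the gas phase, in electronic energy, above the separated molecules. The next single point brings a barrier of 20.7 kcal/mol at PBE0-D3(BJ)/def2-SVP//B3LYP-D3(BJ)/def2-SVP in the gas phase, in electronic energy, above the separated molecules. The remaining one comes to a barrier of 26.6 kcal/mol at ωB97X-D/def2-SVP//B3LYP-D3(BJ)/def2-SVP in the gas phase, in electronic energy, above the separated molecules.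

Now the two sides of the step: what energy separates the bridged product `CC1(C)C[C@H]2C=C[C@@H]1N=N2` from the two starting molecules? The geometry's own level has a -6.4 kcal/mol reaction energy at B3LYP-D3(BJ)/def2-SVP in the gas phase, in electronic energy, between the separate, relaxed molecules of the two sides. The single point stripped of the dispersion term has a 3.2 kcal/mol reaction energy at B3LYP/def2-SVP//B3LYP-D3(BJ)/def2-SVP in the gas phase, in electronic energy, between the separate, relaxed molecules of the two sides. The next one brings a -15.9 kcal/mol reaction energy at PBE0-D3(BJ)/def2-SVP//B3LYP-D3(BJ)/def2-SVP in the gas phase, in electronic energy, between the separate, relaxed molecules of the two sides. The remaining one arrives at a -12.6 kcal/mol reaction energy at ωB97X-D/def2-SVP//B3LYP-D3(BJ)/def2-SVP in the gas phase, in electronic energy, between the separate, relaxed molecules of the two sides.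

How large is the shift in the barrier from the geometry's own level, taken in the same order? At B3LYP-D3(BJ)/def2-SVP, in electronic energy, the D3(BJ) dispersion term lowers the barrier, counted from the separated molecules, by 10.3 kcal/mol. For the next level, set against B3LYP-D3(BJ)/def2-SVP, PBE0-D3(BJ)/def2-SVP//B3LYP-D3(BJ)/def2-SVP lowers the barrier, counted from the separated molecules, by 3.7 kcal/mol; both barriers are in electronic energy in the gas phase. For the remaining level, set against B3LYP-D3(BJ)/def2-SVP, ωB97X-D/def2-SVP//B3LYP-D3(BJ)/def2-SVP raises the barrier, counted from the separated molecules, by 2.2 kcal/mol; both barriers are in electronic energy in the gas phase.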